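Which groups sit on the reacting atoms, straight from the drawing: `CCNC(c1[c:3]([Cl:8])nc(n1Cc1cc2c(c(-c3c(NS(C(F)(F)F)(=O)=O)cccc3)oc2cc1)Br)CC)=O.C[NH:4]C>>C[NH+:4]([c:3]1c(C(=O)NCC)n(Cc2cc3c(oc(-c4ccccc4NS(=O)(=O)C(F)(F)F)c3Br)cc2)c(CC)n1)C.[Cl-:8]`. C3 carries Cl8 and sits in a ring, between a ring nitrogen and the ring carbon that holds the ethylamide group. That ring of the substrate has five atoms, two of them nitrogen. In the dimethylamine, N4 carries two methyl groups and one hydrogen. In the products, C3-N4 is a new bond and C3-Cl8 is gone. N4 carries a positive formal charge and keeps its hydrogen, and chloride stands apart as an anion.

The drawing shows an attack of a neutral amine on a heteroaryl carbon that carries chlorine.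

So how high is the barrier of this step? One saddle point can be quoted as several numbers, so which kind of energy is meant, and counted from where?

For a baseline, energies are gas-phase electronic energy, counted from the separated molecules, save where noted. The neural network potential OrbMol v2 supplied geometries and energies. On that footing this step carries a barrier of 28.2 kcal/mol, in electronic energy, above the separated molecules. One initial conformer stands behind the barrier.

Next, the kind of energy. The low-mode treatment after Grimme gives each vibration an entropy between that of a harmonic oscillator and that of a free rotor, the softer the vibration the closer to the rotor, while zero-point energy and enthalpy stay harmonic. Moving to free energy, free energy (Grimme's treatment of low modes, at 298 K and 1 atm) instead of electronic energy lifts the barrier counted from the isolated molecules by 13.9 kcal/mol. The same saddle point then carries a barrier of 42.1 kcal/mol, in free energy, above the isolated molecules.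

Now the zero of the count. With two partners, where does the barrier begin? For the two zeros on offer, the electronic barrier is 8.6 kcal/mol higher from the two partners' complex than from the separated molecules. That puts the step at a barrier of 36.8 kcal/mol, in electronic energy, above the partners' complex. Its free-energy counterpart is a barrier of 38.2 kcal/mol, in free energy, above the complex of both partners.

And where does the step go? It comes with a reaction energy of -2.4 kcal/mol, in electronic energy, from one end of the path to the other, with the products still together as an ion pair (a count that starts at the reactant complex). The potential stands in for ωB97M-V in def2-TZVPD. To match DFT on like steps, the energy of the saddle point was lowered by three tenths of a kcal/mol.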